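`O=C1CC[N+:6](=[CH2:3])[N-:7]1.FC(F)(F)c1ccc([C:4]#[CH:1])cc1>>O=C1CC[N:6]2[CH2:3][C:4](c3ccc(C(F)(F)F)cc3)=[CH:1][N:7]12`

`O=C1CC[N+:6](=[CH2:3])[N-:7]1.COB(OC)[C:4]#[CH:1]>>COB(OC)[C:4]1=[CH:1][N:7]2C(=O)CC[N:6]2[CH2:3]1`

The two reactions drawn here belong to one class: read from left to right, each is a 1,3-dipolar cycloaddition of an azomethine imine to an alkyne.

The single change between the two structures is the group on C4 of the alkyne. The 4-(trifluoromethyl)phenyl member carries there a benzene ring with a trifluoromethyl group para to the alkyne; the dimethoxyboryl member carries a boron atom bonded directly to C4 and bearing two methoxy groups. The other reactant is the same molecule in both members. It is a five-membered ring of N6, N7, a carbonyl carbon and two methylene carbons, with N7 bonded to the carbonyl carbon. N6 bears the formal positive charge and is joined by a double bond to the exocyclic methylene carbon C3; N7 bears the formal negative charge. The alkyne is terminal: C1 carries a hydrogen atom and C4 the varied group. In both members two bonds form, C3-C4 and N7-C1. C3-N6 drops to a single bond, and C4-C1 drops to a double bond. The varied group thus sits on an atom that gains a bond. Each product is neutral and bicyclic: a new five-membered ring of N6, C3, C4, C1 and N7 shares the N6-N7 bond with the starting ring. The varied group stays on C4, at one end of the C4-C1 double bond, and C3 remains a methylene carbon.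

Both members' barriers are counted from the separated molecules; no structure is optimised anew for either level: the geometries are those of B3LYP-D3(BJ)/def2-SVP; at 1.0 kcal/mol or less a gap counts as too close to call; every barrier below is an electronic energy in the gas phase.

The barriers at B3LYP/def2-SVP are 13.8 kcal/mol for the 4-(trifluoromethyl)phenyl member and 10.7 kcal/mol for the dimethoxyboryl member; between the two lies a gap of 3.1 kcal/mol, the dimethoxyboryl member being the lower.

At B3LYP-D3(BJ)/def2-SVP the calculation gives 6.0 kcal/mol for the 4-(trifluoromethyl)phenyl member and 2.8 kcal/mol for the dimethoxyboryl member: the two lie 3.2 kcal/mol apart, and the dimethoxyboryl member has the lower barrier.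

Going from B3LYP/def2-SVP to B3LYP-D3(BJ)/def2-SVP, the barrier of the 4-(trifluoromethyl)phenyl member moves by -7.8 kcal/mol, that of the dimethoxyboryl member by -7.9 kcal/mol; the gap between the two, counted as the dimethoxyboryl member's barrier less the 4-(trifluoromethyl)phenyl member's, changes from -3.1 kcal/mol to -3.2 kcal/mol, by 0.1 kcal/mol.

Taking the counted pairs of the class together, 147 pairs of 168 reactions, by size, the median move is 8.2 kcal/mol for a barrier and 0.5 kcal/mol for a gap, and eight gaps of ten move by 0.9 kcal/mol or less; where the gap is called at B3LYP/def2-SVP, in 104 pairs, the order holds at B3LYP-D3(BJ)/def2-SVP in 94, turns in none and is too close to call in 10; this pair is one of those counted.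

Where a further pair of the class comes in, the gap at B3LYP/def2-SVP stands for the gap at B3LYP-D3(BJ)/def2-SVP, give or take 0.9 kcal/mol in eight cases of ten; a single barrier is another matter: its median move, 8.2 kcal/mol, is at least twice the gap's, 0.5 kcal/mol; these numbers are on the change of level alone, not on how true either level is.

Here the gap moves by 0.1 kcal/mol, which is within the allowance of 0.9 kcal/mol; the dimethoxyboryl member has the lower barrier at B3LYP/def2-SVP and at B3LYP-D3(BJ)/def2-SVP alike: the order holds.

How often such an estimate holds was counted on some computed cases of the class; for further cases it may hold less often.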